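The ring in which the bonds change is the ring of the reacting atoms at the saddle point of `Cl[C:7]1=[CH:4][CH:5]=[CH:1]C1.CC(=O)OC[CH:8]=[O:9]>>CC(=O)OC[C@@H:8]1[C@H:1]2C[C@:7](Cl)([CH:4]=[CH:5]2)[O:9]1`: six atoms, namely C1, C5, C4, C7, O9 and C8. As drawn, from left to right, this step is a hetero-Diels-Alder reaction of a diene with a heterodienophile.

Read from the drawn structures, the five-membered ring of `Cl[C:7]1=[CH:4][CH:5]=[CH:1]C1` carries its chlorine on C7. C7 and C1 are the two ends of the diene, and a methylene carbon joins them on the far side of the ring. In `CC(=O)OC[CH:8]=[O:9]`, the aldehyde carbon C8 bears the acetoxymethyl group and is double-bonded to O9. Two bonds form, C1-C8 and C7-O9. In the same step, C8-O9 drops to a single bond, C1-C5 and C4-C7 each drop to a single bond, and C5-C4 rises to a double bond. The product `CC(=O)OC[C@H:8]1[O:9][C@@:7]2(Cl)[CH:4]=[CH:5][C@@H:1]1C2` keeps the chlorine on C7, which now also carries O9. The transition state is endo, with the acetoxymethyl group as the reference group.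

The saddle point and the minima on both sides were optimised at B3LYP-D3(BJ)/def2-SVP in the gas phase, and every other level discussed here is a single point on those geometries. Two questions are open. How high is the barrier at each of these levels, and what reaction energy does each level assign to the step? A third concerns the distance of each barrier from the one at the level of the geometry.

What follows is electronic energy at B3LYP-D3(BJ)/def2-SVP in the gas phase, with each barrier counted from the separated molecules, wherever nothing else is named. The optimised structures themselves yield a barrier that comes to 13.1 kcal/mol in electronic energy above the separated molecules at B3LYP-D3(BJ)/def2-SVP in the gas phase. A single point with the first of the other levels gives a barrier that comes to 20.3 kcal/mol in electronic energy above the separated molecules at B3LYP/6-31G(d)//B3LYP-D3(BJ)/def2-SVP in the gas phase. The next single point supplies a barrier that comes to 17.0 kcal/mol in electronic energy above the separated molecules at B3LYP-D3(BJ)/def2-TZVP//B3LYP-D3(BJ)/def2-SVP in the gas phase. The second functional in this series appears with two basis sets, and the first of them gives a barrier that comes to 14.8 kcal/mol in electronic energy above the separated molecules at M06-2X/6-31G(d)//B3LYP-D3(BJ)/def2-SVP in the gas phase. Its companion level gives a barrier that comes to 18.5 kcal/mol in electronic energy above the separated molecules at M06-2X/def2-TZVP//B3LYP-D3(BJ)/def2-SVP in the gas phase. The series closes with a barrier that comes to 13.4 kcal/mol in electronic energy above the separated molecules at PBE0-D3(BJ)/def2-TZVP//B3LYP-D3(BJ)/def2-SVP in the gas phase.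

Now the reaction energies, taken in the same sequence of levels. The passage from the two reactants to `CC(=O)OC[C@H]1O[C@@]2(Cl)C=C[C@@H]1C2` comes out with a -12.6 kcal/mol reaction energy in electronic energy between the separate, relaxed molecules of the two sides at B3LYP-D3(BJ)/def2-SVP in the gas phase. The single points then give a -6.0 kcal/mol reaction energy in electronic energy between the separate, relaxed molecules of the two sides at B3LYP/6-31G(d)//B3LYP-D3(BJ)/def2-SVP in the gas phase and a -6.1 kcal/mol reaction energy in electronic energy between the separate, relaxed molecules of the two sides at B3LYP-D3(BJ)/def2-TZVP//B3LYP-D3(BJ)/def2-SVP in the gas phase. The second functional's pair of levels gives a -19.9 kcal/mol reaction energy in electronic energy between the separate, relaxed molecules of the two sides at M06-2X/6-31G(d)//B3LYP-D3(BJ)/def2-SVP in the gas phase and a -13.5 kcal/mol reaction energy in electronic energy between the separate, relaxed molecules of the two sides at M06-2X/def2-TZVP//B3LYP-D3(BJ)/def2-SVP in the gas phase. The series closes with a -15.7 kcal/mol reaction energy in electronic energy between the separate, relaxed molecules of the two sides at PBE0-D3(BJ)/def2-TZVP//B3LYP-D3(BJ)/def2-SVP in the gas phase.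

There remains the third question, which is taken level by level. With B3LYP-D3(BJ)/def2-SVP as the reference, B3LYP/6-31G(d)//B3LYP-D3(BJ)/def2-SVP gives a barrier, counted from the separated molecules, that is 7.2 kcal/mol higher, in electronic energy in the gas phase. For the next level, with B3LYP-D3(BJ)/def2-SVP as the reference, B3LYP-D3(BJ)/def2-TZVP//B3LYP-D3(BJ)/def2-SVP gives a barrier, counted from the separated molecules, that is 3.9 kcal/mol higher, in electronic energy in the gas phase. Turning to the second functional, with B3LYP-D3(BJ)/def2-SVP as the reference, M06-2X/6-31G(d)//B3LYP-D3(BJ)/def2-SVP gives a barrier, counted from the separated molecules, that is 1.7 kcal/mol higher, in electronic energy in the gas phase. Its companion level is the next entry: with B3LYP-D3(BJ)/def2-SVP as the reference, M06-2X/def2-TZVP//B3LYP-D3(BJ)/def2-SVP gives a barrier, counted from the separated molecules, that is 5.4 kcal/mol higher, in electronic energy in the gas phase. For the final level of the series, with B3LYP-D3(BJ)/def2-SVP as the reference, PBE0-D3(BJ)/def2-TZVP//B3LYP-D3(BJ)/def2-SVP moves the barrier, counted from the separated molecules, by no more than 0.3 kcal/mol, in electronic energy in the gas phase: the two values count as about the same.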